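The groups on the reacting atoms can be read straight from the drawing: `n1cc(ccc1)[C@@H]([C:3](=O)[O-:5])c1ccc(cc1)C1(NC(=O)c2cc3c(c(ccc3n2C)Cl)Cl)COC1.[CH3:4][Cl:8]>>[C@H]([C:3]([O:5][CH3:4])=O)(c1ccc(C2(COC2)NC(c2n(c3c(c2)c(Cl)c(Cl)cc3)C)=O)cc1)c1cccnc1.[Cl-:8]`. On the left, C3 carries a doubly bonded oxygen and O5, which bears the negative charge, and C3 sits on a stereocentre that also holds a pyridine ring, a benzene ring and a hydrogen. That benzene ring carries, para to the stereocentre, an oxetane carbon bearing the amide nitrogen, and this whole part is drawn the same on both sides of the arrow. C4 is a methyl carbon with three hydrogens and Cl8 as its neighbours. On the right, O5-C4 is a new bond, C4-Cl8 is lost, and the carboxylate has become a methyl ester beside a chloride ion.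

As drawn, the step is a substitution of halide by a carboxylate.

How high is the saddle point between the two sides? Which kind of energy goes with that height, and from what is it counted? One saddle point can carry several correct figures.

To have one convention in hand, gas-phase electronic energy is meant, counted from the separate molecules, unless noted. OrbMol v2 (a neural network potential) provided energies and coordinates. The saddle point of this step carries a 6.3 kcal/mol barrier, in electronic energy, above the isolated molecules. The path started from a single starting conformer.

Free energy is the next kind on hand. Free energy (298 K, 1 atm, low modes treated after Grimme) in place of electronic energy lifts the barrier from the separate molecules by 12.7 kcal/mol. Low modes after Grimme means that each vibration's entropy is placed between that of a harmonic oscillator and that of a free rotor, the softer the vibration the closer to the rotor, while zero-point energy and enthalpy stay harmonic. The saddle point then carries a 19.0 kcal/mol barrier, in free energy, above the isolated molecules.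

Now the zero of the count. How far does the figure move when the substrate and the chloromethane are counted as a bound pair? Back in electronic energy, the saddle point carries a 16.5 kcal/mol barrier, in electronic energy, above the two partners' complex. Counting from the complex of both partners instead of the isolated molecules puts 10.2 kcal/mol on the electronic barrier. In free energy the same saddle point carries an 18.3 kcal/mol barrier, in free energy, above the partners' complex. The potential stands in for ωB97M-V in def2-TZVPD.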